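On seeing the two structures, the forecaster thought of a single ring closure in which a linear three-atom unit would add across a ring alkene. The reaction as drawn is `Br[C:9]#[N+:5][O-:8].O=C1CCC[CH:3]=[C:1]1F>>O=C1CCC[C@@H:3]2[C:9](Br)=[N:5][O:8][C@:1]12F`. For naming, partner A is `[O-:8][N+:5]#[C:9]Br`, which bears N5, O8 and C9, and partner B is `O=C1CCC[CH:3]=[C:1]1F`, which bears C1 and C3. Two new bonds appear in the product, C9-C3 and O8-C1. The product holds a five-membered ring joined along one edge to the six-membered ketone ring. C1 carries the fluorine and is attached to the carbonyl carbon, while C3 carries a hydrogen.

The forecaster reasoned that the carbon end of the three-atom unit would reach for the carbon two positions away from the carbonyl group. It reasoned that the oxygen end should then approach the fluorine-bearing carbon from a greater distance, since that carbon has no hydrogen left and holds both the fluorine and the carbonyl substituent. On the height of the climb, the forecaster argued that additions of this kind should go readily, and it thought that the bromine would keep the three-atom unit reactive. The forecaster assumed that pyramidalising the fluorine-bearing carbon would add some cost. It also assumed that the starting complex would already be stabilised by contact between the two molecules, so the climb from it should come out moderate. As to the place of the saddle point, the forecaster reasoned that two sigma bonds would be bought with two pi bonds, so that much energy should be released and both forming bonds should still be long at the top.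

Turning to the optimised saddle point, the reacting atoms form a ring of five atoms, and the structure has a single imaginary frequency of 371i cm-1. Along the carbon-carbon contact the calculation finds a C9-C3 distance of 2.21 Å at the transition state, set against a C9-C3 distance of 1.51 Å at the product end of the path. On this distance, the blind forecast of 2.15 Å for C9-C3 at the transition state came out 0.06 Å too short, which counts as a hit. The oxygen end of partner A shows an O8-C1 distance of 2.50 Å, and the path finishes with an O8-C1 distance of 1.42 Å at the product end of the path. The blind forecast of 2.50 Å for O8-C1 at the transition state came out exactly right, which counts as a hit.

How far the bonding has changed at these distances needs a convention: the charges are IAO charges and the bond orders are of Wiberg's kind, in the IAO basis, at B3LYP-D3(BJ)/def2-SVP. In that measure C9-C3 has covered 28% of the way to its product bond order at the transition state, and O8-C1 has covered 14% of the way to its product bond order. The imaginary mode can be divided between the same two contacts: C9-C3 makes up 75% of the stretching of the two forming bonds in the imaginary mode. Beyond the saddle point, along the path O8-C1 lags behind C9-C3, and the path has a single stage. On average the two forming bonds stand at 21% of their change in bond order at the transition state. Where the saddle point lies on the path is thereby addressed: the blind forecast that the transition state would be early holds: the transition state is early.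

The energies also need a convention, namely that unless something else is named, an energy here is an electronic energy at ωB97M-V/def2-TZVP on geometries from B3LYP-D3(BJ)/def2-SVP in the gas phase, and a barrier is counted from the complex of the two partners. The end of the path lies at a -52.9 kcal/mol reaction energy in electronic energy between the minima at the two ends of the path at ωB97M-V/def2-TZVP//B3LYP-D3(BJ)/def2-SVP in the gas phase. What remains is the height of the climb, and the optimised structures of the saddle point and of the minimum on the reactant side give a 16.5 kcal/mol barrier in electronic energy above the complex of the two partners at ωB97M-V/def2-TZVP//B3LYP-D3(BJ)/def2-SVP in the gas phase. Regarding that value, the blind forecast of 13.0 kcal/mol for the barrier in electronic energy above the complex of the two partners at ωB97M-V/def2-TZVP//B3LYP-D3(BJ)/def2-SVP in the gas phase came out 3.5 kcal/mol too low.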